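Start with the groups on the reacting atoms, and read them off the reaction as drawn: `CC(C)(C)[S@:1](=[O:4])[S:3][CH2:2]c1cccc(F)c1>>CC(C)(C)[S:1][OH:4].Fc1cccc([CH:2]=[S:3])c1`. S1 carries a tert-butyl group and a double bond to O4, and a single bond joins it to S3. S3 is the link between the two halves of the molecule. On its other side stands C2, a methylene carbon, which bears H2, a second hydrogen and a phenyl ring with fluorine in the meta position.

As drawn, from left to right, this step is a syn elimination of a thiosulfinate over five centres, giving a thiocarbonyl compound and a sulfenic acid.

Which bonds have to change? Compare the two sides of the arrow and you can name them yourself. Two bonds break and one forms: H2-C2 breaks, S3-S1 breaks, and H2-O4 is the new bond. Where does that put the reacting atoms at the saddle point? O4, H2, C2, S3 and S1 form a ring of five atoms there.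

And what do you have on the right of the arrow? Two molecules in place of one. In the sulfenic acid `CC(C)(C)[S:1][OH:4]`, S1-O4 drops to a single bond, and S1 now bears just the tert-butyl group and O4, while O4 bears the former H2. In the thiocarbonyl compound `Fc1cccc([CH:2]=[S:3])c1`, C2-S3 rises to a double bond, and C2 now bears one hydrogen and the fluorinated ring.

The two barriers told here count from the reactant at its lowest located minimum; in this class one molecule passes through the saddle point; all at B3LYP-D3(BJ)/def2-SVP, geometries and harmonic frequencies too, as an ideal gas at 298.15 K and 1 atm. Zero-point energy, thermal enthalpy and entropy all change on the way up; the first two changes, and minus the temperature times the third, make the electronic barrier a free energy of activation. -3.0 kcal/mol: that is the correction of this step, whose barrier is 14.8 kcal/mol in electronic energy and 11.8 kcal/mol in free energy. The class is counted over 96 steps: their median correction is -3.2 kcal/mol, and four in five of them fall between -4.1 kcal/mol and -2.8 kcal/mol; the step told here lies inside that range. An estimate for a further step of the class: its electronic barrier with 3.2 kcal/mol taken off, give or take 0.9 kcal/mol; at least four counted steps in five bear that out. What the median correction gives here, 11.6 kcal/mol, misses the computed 11.8 kcal/mol by 0.2 kcal/mol: inside the margin. A basis as small as def2-SVP describes oxidised sulfur poorly. On the same geometries the more reliable ωB97M-V/def2-TZVP gives this step an electronic barrier of 24.3 kcal/mol.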